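`c1c2c(-c3ccccc3C32O[C@H:5](CO3)[C@@H:8]2[CH2:2][CH2:3][CH2:1][CH2:7][NH:6]2)ccc1`

A dioxolane ring, spiro-fused to a fluorene at its far carbon, holds a piperidine ring through the C5-C8 bond: `c1c2c(-c3ccccc3C32O[C@H:5](CO3)[C@@H:8]2[CH2:2][CH2:3][CH2:1][CH2:7][NH:6]2)ccc1`. C5 carries one dioxolane oxygen and a methylene, and the other oxygen sits on the spiro carbon. The moving part is C8-C2-C3-C1-C7-N6, the whole ring, closed by the N6-C8 bond, with H6 on N6. No bond forms or breaks: this is a piperidine ring passing out of its chair. In the chair, C5 on C8 is axial and H6 on N6 is axial. A chair with an axial group need not be the lower of the ring's two chairs. A neural network potential named OrbMol v2 gave both energies and geometries.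

The forecaster, working from the drawing alone, began with a chair already under strain, with C5 pressing on the axial hydrogens of C3 and C7 across the ring. It weighed the parent piperidine next and judged the nitrogen to soften torsion on that side of the ring a little compared with cyclohexane. It then reasoned that the axial group lifted the starting form and that much of this strain eased as the ring twisted, with C5 finding a roomier place in the twist-boat and the hydrogen on N6 perhaps swinging toward a dioxolane oxygen. These gains were judged to reach the end point fully and the transition region less fully, where eclipsing around the branched C8 still cost energy. The fluorene was treated as a spectator, remote from the moving atoms. The forecaster therefore settled on a barrier slightly under the parent value and a twist form only modestly above the start.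

Here is what the calculation gave. From the chair the ring goes over to a boat-like form. The potential was trained to match ωB97M-V with def2-TZVPD. The ring's puckering amplitude reads 0.53 Å at the transition state, against 0.53 Å in the chair and 0.74 Å in the boat-like form. The angle sum at N6 reads 333° in the transition state, against about 330° in the chair and about 335° in the boat-like form. Energies are gas-phase electronic energy, counted from the starting form. The ring crosses a 10.4 kcal/mol barrier. The path was followed from a single starting conformer. The forecast of 9.5 kcal/mol for the barrier came out 0.9 kcal/mol too low. The second minimum sits 4.4 kcal/mol above the first. The ring then faces a return barrier of 6.0 kcal/mol. On the end minus the start the forecaster offered 3.5 kcal/mol, which is 0.9 kcal/mol too low. The step ends before the other chair, which was not calculated.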